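Take the structures as drawn: `COC(=O)Oc1ccc[c:4]([C:7](=O)[N:1]=[N+:6]=[N-:3])c1>>COC(=O)Oc1ccc[c:4]([N:1]=[C:7]=O)c1.[N:6]#[N:3]`. What sits on the reacting atoms? C4 belongs to the six-membered aromatic ring and carries C7, a carbonyl carbon. C7 also carries N1, and N1, N6 and N3 make up the azide group, with a positive formal charge on N6 and a negative one on N3. On the same ring, with one ring carbon between it and C4, stands the methyl carbonate group.

What has to happen to get from left to right? C4-N1 forms. C4-C7 breaks, and N1-N6 breaks, so N6 and N3 leave as a molecule of nitrogen. C7-N1 rises to a double bond, and N6-N3 rises to a triple bond. As drawn, from left to right, this step is a Curtius rearrangement.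

Where do the geometries come from? The saddle point and the minima on both sides were optimised at B3LYP-D3(BJ)/def2-SVP, and every other level you meet here is a single point on those geometries. Three questions are open. How high is the barrier at that level? What do the other levels give for this saddle point? And how far does each of them stand from the geometry's own level?

One convention comes ahead of the energies: unless something else is named, an energy here is an electronic energy at B3LYP-D3(BJ)/def2-SVP in the gas phase, and a barrier is counted from the reactant at its lowest located minimum. Your starting point is a 41.2 kcal/mol barrier in electronic energy above the reactant at its lowest located minimum at B3LYP-D3(BJ)/def2-SVP in the gas phase. Take the dispersion term away and the calculation gives a 40.7 kcal/mol barrier in electronic energy above the reactant at its lowest located minimum at B3LYP/def2-SVP//B3LYP-D3(BJ)/def2-SVP in the gas phase. With the basis set kept and another functional in place, the saddle point carries a 46.0 kcal/mol barrier in electronic energy above the reactant at its lowest located minimum at PBE0-D3(BJ)/def2-SVP//B3LYP-D3(BJ)/def2-SVP in the gas phase. Turn to another basis set and you get a 35.9 kcal/mol barrier in electronic energy above the reactant at its lowest located minimum at B3LYP-D3(BJ)/6-31G(d)//B3LYP-D3(BJ)/def2-SVP in the gas phase. That basis set under another functional yields a 37.8 kcal/mol barrier in electronic energy above the reactant at its lowest located minimum at M06-2X/6-31G(d)//B3LYP-D3(BJ)/def2-SVP in the gas phase. The remaining basis set brings a 34.3 kcal/mol barrier in electronic energy above the reactant at its lowest located minimum at B3LYP-D3(BJ)/def2-TZVP//B3LYP-D3(BJ)/def2-SVP in the gas phase.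

Now the reaction energies, level by level in the same order. You begin with a -44.1 kcal/mol reaction energy in electronic energy between the separate, relaxed molecules of the two sides at B3LYP-D3(BJ)/def2-SVP in the gas phase. Next comes a -47.3 kcal/mol reaction energy in electronic energy between the separate, relaxed molecules of the two sides at B3LYP/def2-SVP//B3LYP-D3(BJ)/def2-SVP in the gas phase. Then you have a -40.2 kcal/mol reaction energy in electronic energy between the separate, relaxed molecules of the two sides at PBE0-D3(BJ)/def2-SVP//B3LYP-D3(BJ)/def2-SVP in the gas phase. The list goes on with a -44.3 kcal/mol reaction energy in electronic energy between the separate, relaxed molecules of the two sides at B3LYP-D3(BJ)/6-31G(d)//B3LYP-D3(BJ)/def2-SVP in the gas phase. After it stands a -49.5 kcal/mol reaction energy in electronic energy between the separate, relaxed molecules of the two sides at M06-2X/6-31G(d)//B3LYP-D3(BJ)/def2-SVP in the gas phase. It closes with a -48.8 kcal/mol reaction energy in electronic energy between the separate, relaxed molecules of the two sides at B3LYP-D3(BJ)/def2-TZVP//B3LYP-D3(BJ)/def2-SVP in the gas phase.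

So how far does each level stand from the geometry's own? Begin with the dispersion term: at B3LYP-D3(BJ)/def2-SVP, in electronic energy, the D3(BJ) dispersion term moves the barrier, counted from the reactant at its lowest located minimum, by 0.5 kcal/mol, which counts as about the same. Take the levels in the same order, and the next one reads like this in the calculation: in electronic energy in the gas phase, the change from B3LYP-D3(BJ)/def2-SVP to PBE0-D3(BJ)/def2-SVP//B3LYP-D3(BJ)/def2-SVP raises the barrier, counted from the reactant at its lowest located minimum, by 4.9 kcal/mol. For the next basis set, in electronic energy in the gas phase, the change from B3LYP-D3(BJ)/def2-SVP to B3LYP-D3(BJ)/6-31G(d)//B3LYP-D3(BJ)/def2-SVP lowers the barrier, counted from the reactant at its lowest located minimum, by 5.2 kcal/mol. With the other functional on that basis set, in electronic energy in the gas phase, the change from B3LYP-D3(BJ)/def2-SVP to M06-2X/6-31G(d)//B3LYP-D3(BJ)/def2-SVP lowers the barrier, counted from the reactant at its lowest located minimum, by 3.3 kcal/mol. And for the remaining basis set, in electronic energy in the gas phase, the change from B3LYP-D3(BJ)/def2-SVP to B3LYP-D3(BJ)/def2-TZVP//B3LYP-D3(BJ)/def2-SVP lowers the barrier, counted from the reactant at its lowest located minimum, by 6.9 kcal/mol.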